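`Fc1c(F)c(F)c([C:8](=[CH:3]/[CH:4]=[CH2:1])/[CH:2]=[CH:7]\[CH3:10])c(F)c1F`

H10-C1 forms and H10-C10 breaks in the reaction `Fc1c(F)c(F)c([C:8](=[CH:3]/[CH:4]=[CH2:1])/[CH:2]=[CH:7]\[CH3:10])c(F)c1F>>Fc1c(F)c(F)c([C:8](/[CH:3]=[CH:4]\[CH3:1])=[CH:2]/[CH:7]=[CH2:10])c(F)c1F`. The step drawn here, read from left to right, is a [1,7]-sigmatropic hydrogen shift. The reactant is an open chain of seven carbon atoms, running C10, C7, C2, C8, C3, C4, C1, with three double bonds: C7-C2, C8-C3 and C4-C1. At one end of the chain, C10 is a methyl carbon, bearing H10 and two other hydrogens, and it is joined by a single bond to C7. At the other end, C1 is a methylene end, bearing two hydrogens, and it is doubly bonded to C4. C7, C2, C3 and C4 each bear one hydrogen. C8 bears no hydrogen; it carries a pentafluorophenyl ring, a six-membered carbon ring with fluorine on five of its atoms and C8 on the sixth. As drawn, C8 and C10 stand on one side of the C2-C7 double bond, and C2 and C4 stand on one side of the C8-C3 double bond. In this step the H10-C10 bond breaks and the H10-C1 bond forms. C7-C2, C8-C3 and C4-C1 each drop to a single bond, and C10-C7, C2-C8 and C3-C4 each rise to a double bond. In the product, C1 is the methyl carbon, now bearing the former H10, and C10 is a methylene end. Read without labels, the two drawn sides are one compound. On geometries from B3LYP-D3(BJ)/def2-SVP throughout: electronic energies in the gas phase, with barriers from the reactant at its lowest located minimum. This step's barrier is 25.6 kcal/mol at M06-2X/def2-TZVP and 27.2 kcal/mol at ωB97M-V/def2-TZVP: it moves by +1.6 kcal/mol. That move has a median of +1.4 kcal/mol in its class (151 steps computed alike) and runs from +1.0 kcal/mol to +1.9 kcal/mol in eight of ten: this step lies inside that span. For a next step of this class computed alike: add the class's median to the barrier at M06-2X/def2-TZVP and allow for 0.5 kcal/mol: so near the sum came to the barrier at ωB97M-V/def2-TZVP in eight of ten or more of these steps. Tried on this step: 27.0 kcal/mol expected, 27.2 kcal/mol found at ωB97M-V/def2-TZVP: off by 0.2 kcal/mol, inside the allowance.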